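`c1cncc(-[n:9]2[n:3][cH:7][n:6][n:1]2)c1>>c1cncc([N-:9][N+:3]#[CH:7])c1.[N:6]#[N:1]`

`C[n:9]1[n:3][cH:7][n:6][n:1]1>>C[N-:9][N+:3]#[CH:7].[N:6]#[N:1]`

Read from left to right, both reactions drawn here are of one class: each is a loss of dinitrogen from a 2-substituted tetrazole to a nitrile imine.

Single change between the two structures: the group on N9, a 3-pyridyl group in the 3-pyridyl member and a methyl group in the methyl member. The rest of each reactant is the same tetrazole. That ring is five-membered, with four nitrogens and one carbon, and the carbon carries a hydrogen. Going round it: N9, N3, C7, N6, N1, and back to N9. In both reactions two ring bonds break, C7-N6 and N9-N1, and no new bond forms between atoms that were apart. N1 and N6 leave as dinitrogen, drawn with a triple bond N1-N6. N9, N3 and C7 stay joined as an open chain, the nitrile imine: C7 keeps its hydrogen and is drawn triple-bonded to N3, N3 carries a formal positive charge and N9 a formal negative one. The varied group stays on N9, an atom that loses a bond, so the group sits directly on a reacting atom. In the 3-pyridyl member N9 is attached to a ring carbon of the pyridine, and the pyridine nitrogen stands two bonds from that carbon, outside the reacting atoms.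

Electronic energy and the gas phase apply to every barrier here; at 1.0 kcal/mol or less a gap counts as too close to call; for either member a barrier is the height above the reactant at its lowest located minimum; both levels use one set of geometries, optimised at B3LYP-D3(BJ)/def2-SVP.

The 3-pyridyl member's barrier stands at 38.9 kcal/mol and the methyl member's at 45.8 kcal/mol at B3LYP/def2-SVP: the 3-pyridyl member has the lower barrier, by 6.9 kcal/mol.

At B3LYP-D3(BJ)/def2-SVP the calculation gives 39.2 kcal/mol for the 3-pyridyl member and 45.8 kcal/mol for the methyl member; the 3-pyridyl member's is the lower by 6.6 kcal/mol.

The barriers move by +0.3 kcal/mol for the 3-pyridyl member and by 0.0 kcal/mol for the methyl member between B3LYP/def2-SVP and B3LYP-D3(BJ)/def2-SVP; taken as the methyl member's barrier less the 3-pyridyl member's, the gap is +6.9 kcal/mol at B3LYP/def2-SVP and +6.6 kcal/mol at B3LYP-D3(BJ)/def2-SVP, a move of 0.3 kcal/mol.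

For the 46 pairs counted in this class, which 46 reactions make up, a barrier's move has a median size of 0.3 kcal/mol, a gap's move one of 0.2 kcal/mol, and eight of ten gaps move by no more than 0.4 kcal/mol; the order that is called at B3LYP/def2-SVP, in 25 pairs, stands at B3LYP-D3(BJ)/def2-SVP in 23, is turned round in none and is too close to call in 2; this pair is one of those counted.

As for a further pair of this class, what the gap is at B3LYP/def2-SVP serves as the estimate at B3LYP-D3(BJ)/def2-SVP, and eight of ten stay within 0.4 kcal/mol of that; a single barrier moves further, though by less than twice as much: 0.3 kcal/mol in the median against 0.2 kcal/mol; how true either level is lies outside these numbers.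

This pair's own move of the gap, 0.3 kcal/mol, lies within the 0.4 kcal/mol that covers eight cases of ten; the 3-pyridyl member has the lower barrier at B3LYP/def2-SVP and at B3LYP-D3(BJ)/def2-SVP alike: the order holds.

How often such an estimate holds was counted on some computed cases of the class; for further cases it may hold less often.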